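`COC[C:2]#[N+:6][N-:7][C:1](C)=[O:3]`

A methoxymethyl group sits on C2 and an acetyl group on N7 in the reaction `COC[C:2]#[N+:6][N-:7][C:1](C)=[O:3]>>COC[c:2]1[n:6][n:7][c:1](C)[o:3]1`. The step drawn here, read from left to right, is a ring closure of an N-acyl nitrile imine to a 1,3,4-oxadiazole. In the reactant C2 is triply bonded to N6, which carries the formal positive charge, and N6 is singly bonded to N7, which carries the formal negative charge. C1 is the carbonyl carbon of the acetyl group, bearing a methyl group and a double bond to O3. The new bond C2-O3 closes a five-membered ring of C2, N6, N7, C1 and O3. C1-O3 drops to a single bond, N7-C1 rises to a double bond, and C2-N6 changes from a triple to a double bond. The product carries no formal charge. One level serves throughout, B3LYP-D3(BJ)/def2-SVP, and the energies are electronic; the zero of every barrier is the reactant at its lowest located minimum; the structures are the gas-phase ones throughout, and a solvent model is laid on them in single-point calculations. For this step a barrier of 6.7 kcal/mol in the gas phase stands beside one of 6.6 kcal/mol in a conductor-like polarizable continuum model of toluene; that makes a shift of -0.1 kcal/mol. Among the steps counted for the class, 134 in all, the barrier shifts by a median of +0.8 kcal/mol, in eight of ten steps by +0.3 kcal/mol to +1.0 kcal/mol; this step, itself counted, lies below that span. With a further step of the class in view, add 0.8 kcal/mol to the value in the gas phase, and the result estimates that step's barrier in the conductor-like model of toluene; the margin on that is 0.5 kcal/mol, the span's greatest distance from the median; such a margin leaves the continuum model's own error aside; the margin of this class is larger than half of its median shift (0.5 kcal/mol against 0.8 kcal/mol): in eight of ten counted steps the barrier shifts the same way, by +0.3 kcal/mol at one end and +1.0 kcal/mol at the other. With this step's own numbers the rule reads 6.7 kcal/mol plus 0.8 kcal/mol, or 7.5 kcal/mol; the barrier computed in the conductor-like model of toluene is 6.6 kcal/mol, so that 0.9 kcal/mol lies between the two, outside the margin; without the 0.8 kcal/mol of the rule the gap is 0.1 kcal/mol, the smaller of the two: here the 0.8 kcal/mol takes the estimate further off.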